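The reactant is an open chain: a terminal methylene carbon doubly bonded to a carbon that carries a formyl group and an enamine unit, whose amino-bearing carbon is doubly bonded to a methyl-substituted methine. The product is an amino-substituted allene joined to a stereocentre holding the methyl and formyl groups. The labelled reaction is `C=[C:6]([CH:4]=O)/[C:5](N)=[CH:3]\C>>C=[C:6]=[C:5](N)[C@@H:3](C)[CH:4]=O`. The formyl group migrates: C4-C3 forms and C6-C4 breaks, and the reacting atoms make up a ring of four atoms at the transition state.

Reactant end of the path, transition state, product end: in that order, the Wiberg orders (IAO basis, at B3LYP-D3(BJ)/def2-SVP) of the bonds that change: C4-C3 0.01, 0.69, 0.97; C6-C4 1.02, 0.67, 0.01; C5-C6 1.03, 1.18, 1.78; C5-C3 1.73, 1.08, 0.97.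

C4 is the carbonyl carbon of the migrating formyl group, C3 the methine carbon that bears the methyl group, and C6 the carbon from which the formyl group departs. In the calculation, among the bonds that form or break the one furthest along at the transition state is C4-C3, which forms, at 71% of its change in bond order; the one least far along is C6-C4, which breaks, at 35%.

Atom by atom, the IAO charge, at B3LYP-D3(BJ)/def2-SVP, in e at the reactant end of the path, the transition state, the product end: C4 0.25, 0.20, 0.27; C6 -0.06, -0.10, -0.08; C5 0.09, 0.21, 0.08; C3 -0.21, -0.19, -0.14.

C5 is the carbon that carries the amino group; it stands between C6 and C3 in the chain and has no bond to the formyl carbon on either side of the drawing. According to the computed charges, C5 is more positive at the transition state than at either end of the path: by 0.12 e than at the reactant end, by 0.13 e than at the product end.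

Added up over the changing bonds that end at one atom, the Wiberg orders at the reactant end of the path, at the transition state and at the product end come to: C5 (C5-C6 and C5-C3): 2.76, 2.26, 2.75, lowest at the transition state.

Lowest at the transition state, by 0.10 or more against both ends, in 84, neither lowest nor highest by that much in 15, highest in 1: that is how the sum of the orders of an atom's changing bonds stands in every 100 labelled carbon and hydrogen atoms, in the steps computed for this set as this one was, that have two or more such bonds and are more positive at the transition state than at either end of the path; C5 is among the 84 with the lowest sum at the transition state.

For the migration of the formyl group across the amino-bearing carbon, the calculation gives a 56.9 kcal/mol barrier in electronic energy above the minimum at the reactant end of the path at ωB97M-V/def2-TZVP//B3LYP-D3(BJ)/def2-SVP in the gas phase.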